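Start with the groups, on the reaction as drawn: `C/[CH:2]=[CH:6]\[CH2:8][O:4]/[CH:1]=[CH:7]/F>>C[C@H:2]([CH:6]=[CH2:8])[C@H:7](F)[CH:1]=[O:4]`. On the left you have one open chain with an oxygen in the middle. What stands at its two ends? C2 carries a methyl group and C7 carries a fluorine. Now walk along the chain. C2 is double-bonded to C6, C6 is joined to the methylene carbon C8, and C8 is bonded to O4. O4 is bonded to C1, and C1 is double-bonded to C7. So O4 has an allyl fragment on one side and a fluorinated vinyl fragment on the other: this is an allyl vinyl ether. As drawn, the methyl group and C8 stand on the same side of the double bond between C2 and C6, while O4 and the fluorine stand on opposite sides of the double bond between C1 and C7.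

Which bonds must change to reach the right-hand side? Check the neighbours of each atom. In the product C2 is bonded to C7, so C7-C2 forms. C8 no longer has O4 as a neighbour, so O4-C8 breaks. That is one bond made and one broken, and you still have to account for the double bonds. C1-O4 rises to a double bond and C8-C6 rises to a double bond, while C7-C1 drops to a single bond and C6-C2 drops to a single bond.

What have you got now? C1 is the carbon of an aldehyde group, and C6 and C8 make up a vinyl group. C2 holds the methyl group, the vinyl group and C7, and C7 holds the fluorine and the aldehyde group. Both C2 and C7 are stereocentres as drawn. This is a Claisen rearrangement, and the calculation treats it as one step through one saddle point. There the reacting atoms form a ring of six atoms in a boat shape.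

Energies are electronic, at B3LYP-D3(BJ)/def2-SVP; the barrier is counted from the minimum at the reactant end of the path; each number in a solvent rests on single points at the gas-phase geometries and is set against the gas phase; 0.5 kcal/mol or less counts as about the same. The calculation gives the step from the ether to the aldehyde a barrier of 27.5 kcal/mol in the gas phase. In acetonitrile the conductor-like model lowers the barrier by 1.6 kcal/mol and SMD lowers it by 1.0 kcal/mol. In toluene the conductor-like model lowers the barrier by 0.9 kcal/mol and SMD lowers it by 0.5 kcal/mol: the second counts as about the same as in the gas phase. In the conductor-like model the barrier comes out 0.7 kcal/mol lower in acetonitrile than in toluene. Charges are IAO charges. The labelled atoms are C2, C6, C8, O4, C1 and C7, the chain from the methyl-bearing carbon to the fluorine-bearing carbon; at them C7-C2 forms, O4-C8 breaks, C1-O4 and C8-C6 rise to double bonds, and C7-C1 and C6-C2 drop to single bonds. At the transition state the labelled atoms bear 0.26 e more charge, signs aside, than at the reactant end of the path. Take 100 steps computed alike whose labelled atoms bear over 0.10 e more charge, signs aside, at the transition state: acetonitrile in the conductor-like model lowers the barrier in 64 of them, leaves it about the same in 20 and raises it in 16; this step is among the 64 with the lower barrier; in SMD acetonitrile lowers this step's barrier.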